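How much does the barrier of this step depend on the kind of calculation behind it, and what should I allow for on the next step of its kind?

Let us begin with the groups on the reacting atoms, as drawn: `O=[N+]([O-])c1cccc([C:3]#[N+:7][O-:5])c1.C1[CH:1]=[CH:6]1>>O=[N+]([O-])c1cccc([C:3]2=[N:7][O:5][C@H:6]3C[C@@H:1]23)c1`. As drawn, from left to right, this step is a 1,3-dipolar cycloaddition of a nitrile oxide to an alkene.

Take the nitrile oxide. Its three reacting atoms run in a chain: C3, N7, O5. C3 carries a benzene ring and no hydrogen, and it is joined to N7 by a triple bond. N7 bears a formal positive charge and O5 a formal negative one, and O5 is bonded to nothing but N7. On the benzene ring a nitro group stands meta to C3: one ring carbon lies between the carbon that bears the nitro group and the carbon that bears C3. The nitro group is bonded to no reacting atom.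

Now the alkene, cyclopropene, a ring of three carbons. C1 and C6 are joined by the double bond, each carries one hydrogen, and the third ring atom is an unlabelled methylene carbon bonded to both.

Two bonds form in this step: C3-C1 joins the carbon end of the nitrile oxide to one alkene carbon, and O5-C6 joins its oxygen end to the other. C3-N7 drops to a double bond, and C1-C6 drops to a single bond. The product holds a new ring through C3, N7, O5, C6 and C1, fused along C1-C6 to the carbocycle that keeps the methylene carbon. The formal charges on N7 and O5 are gone, and C1 and C6 are drawn as stereocentres, each with its one hydrogen.

The geometries come from B3LYP-D3(BJ)/def2-SVP; the barriers, electronic energies in the gas phase, count from the separated molecules. Between M06-2X/def2-TZVP and ωB97M-V/def2-TZVP this step's barrier moves by -2.4 kcal/mol: from 11.3 kcal/mol to 8.9 kcal/mol. In its class, 1,453 steps computed alike, the same change comes to -3.1 kcal/mol in the median and to between -3.7 kcal/mol and -2.2 kcal/mol in eight of ten: this step lies inside that span. In eight of ten or more of these steps the class's median, added to the barrier at M06-2X/def2-TZVP, gave the barrier at ωB97M-V/def2-TZVP to within 0.9 kcal/mol: on a next step of the class computed alike allow for that much. Held against this step: the sum, 8.2 kcal/mol, lies 0.7 kcal/mol from the barrier at ωB97M-V/def2-TZVP, 8.9 kcal/mol: inside the allowance.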